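Which bonds form in the step `O=c1o[cH:2][c:1](-c2ccccc2)[cH:7][cH:9]1.FC(F)(F)[C:8]#[CH:3]>>O=C1O[C@@H:2]2[C:1](c3ccccc3)=[CH:7][C@H:9]1[CH:3]=[C:8]2C(F)(F)F`, what does each molecule become, and what margin belongs to a further step of this class?

As drawn, from left to right, this step is a Diels-Alder reaction of a 2-pyrone with an alkyne.

In the pyrone, C2 carries one hydrogen and is bonded to the ring oxygen, and its neighbour C1 carries the phenyl group. C9 carries one hydrogen and is bonded to the carbonyl carbon of the lactone. C7, which also carries one hydrogen, links C9 to C1. The four carbons C2, C1, C7 and C9 make up the diene of this six-membered ring of five carbons and one oxygen. The other reactant is a terminal alkyne: C8 carries the trifluoromethyl group and C3 carries one hydrogen.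

Two bonds form, C9-C3 and C2-C8. The carbon with the trifluoromethyl group is therefore joined to the carbon bonded to the ring oxygen, and the carbon with the hydrogen is joined to the carbon beside the carbonyl group. No link between two atoms is gone on the product side; what is gone is multiple-bond character. Read with alternating bonds, the pyrone has double bonds at C1-C2 and C9-C7, and each drops to a single bond. C7-C1 rises to a double bond, and it keeps the phenyl group on C1. The triple bond C3-C8 becomes a double bond.

The product is a bicyclic lactone with C2 and C9 as bridgeheads, each a stereocentre as drawn with one hydrogen. They are linked by the ester unit, by C1 and C7, and by C8 and C3.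

A reaction energy is the difference between the separate, relaxed molecules of the two sides; one set of geometries, optimised at B3LYP-D3(BJ)/def2-SVP, serves both levels; all energies are electronic energies in the gas phase.

This step's reaction energy reads -38.5 kcal/mol at B3LYP/def2-SVP and -46.6 kcal/mol at B3LYP-D3(BJ)/def2-SVP; that is a shift of -8.1 kcal/mol.

For this class (389 counted steps), the same change of level shifts the reaction energy by -9.0 kcal/mol in the median, by -10.6 kcal/mol to -7.8 kcal/mol in eight of ten; among those counted, this step lies inside that span.

For a further step of this class, the reaction energy at B3LYP-D3(BJ)/def2-SVP is estimated as the one at B3LYP/def2-SVP less 9.0 kcal/mol, with a margin of 1.6 kcal/mol, as far as that span reaches from the median; what the margin covers is the shift's spread among the counted steps, not the error of either level.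

Worked on this step, -38.5 kcal/mol less 9.0 kcal/mol makes -47.5 kcal/mol; the calculation at B3LYP-D3(BJ)/def2-SVP has -46.6 kcal/mol; 0.9 kcal/mol apart, inside the margin.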